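`[H]/N=[C:6](\[O:5]N)[NH:7][CH2:9]C>>C[CH2:9][O:5]N.N=[C:6]=[NH:7]`

The reactant is one molecule: a central carbon with a double bond to an imine nitrogen, a single bond to an ethylamino group and a single bond to the oxygen of an aminooxy group. In the drawn products the ethyl group sits on that oxygen and the central carbon holds two nitrogens. C9-O5 forms; C9-N7 and C6-O5 break. The reacting atoms close a ring of four atoms at the transition state.

For the far side of the step, where the path ends, the product molecules lie side by side in one complex.

The Wiberg bond orders (IAO basis, at B3LYP-D3(BJ)/def2-SVP) of the bonds that change, each at the reactant end of the path, at the transition state and at the product end: C9-O5 0.01, 0.34, 0.94; C9-N7 0.99, 0.32, 0.00; C6-O5 0.99, 0.75, 0.00; N7-C6 1.16, 1.47, 1.95.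

C9-N7 ties the methylene carbon of the ethyl group to the amino nitrogen, and C6-O5 ties the central carbon to the aminooxy oxygen. In the calculation, at the transition state C9-N7, which breaks, has gone through 68% of its change in bond order, the most among the bonds that form or break, and C6-O5, which breaks, through 24%, the least.

C9-O5 makes up 50% of the stretching of the three forming and breaking bonds in the transition state's imaginary mode (578i cm-1): the largest share.

Atom by atom, the IAO charge, at B3LYP-D3(BJ)/def2-SVP, in e at the reactant end of the path, the transition state, the product end: C9 -0.12, -0.01, -0.01; N7 -0.34, -0.58, -0.47; C6 0.41, 0.38, 0.34; O5 -0.28, -0.24, -0.32.

N7 is the amino nitrogen, placed between the ethyl group and the central carbon C6. The computed charges show that N7 is more negative at the transition state than at either end of the path: by 0.24 e than at the reactant end, by 0.11 e than at the product end.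

C9 is the methylene carbon of the ethyl group, with a methyl group beside it. By the same charges, among the labelled atoms C9 has become more positive by 0.11 e on the way to the transition state, more than any other.

Added up over the changing bonds that end at one atom, the Wiberg orders at the reactant end of the path, at the transition state and at the product end come to: N7 (C9-N7 and N7-C6): 2.15, 1.79, 1.95, lowest at the transition state; C9 (C9-O5 and C9-N7): 1.00, 0.66, 0.94, lowest at the transition state.

Where a labelled atom with two or more changing bonds is more negative at the transition state than at either end of the path, the sum of these bonds' orders is lowest at the transition state, by 0.10 or more against both ends, in 95 of every 100 such atoms in the steps computed for this set as this one was, neither lowest nor highest by that much in 5, and highest in 0; N7 belongs to the 95 with the lowest sum at the transition state.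

For the passage of the ethyl group from nitrogen to oxygen the calculation finds an 87.2 kcal/mol barrier in electronic energy above the minimum at the reactant end of the path at ωB97M-V/def2-TZVP//B3LYP-D3(BJ)/def2-SVP in the gas phase.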